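`C[C:4]1=[CH:6][C:1](=O)[C:8](=[O:5])[N:7]1C`

Two bonds have to break here, N7-C8 and C8-C1, and both end at C8. No bond forms between atoms that were apart. The reactant `C[C:4]1=[CH:6][C:1](=O)[C:8](=[O:5])[N:7]1C` is a five-membered ring of C4, C6, C1, C8 and N7, with a methyl group on C4 and another on N7. C8 leaves the ring with O5 attached, as `[C-:8]#[O+:5]`, and the open chain `C/[N:7]=[C:4](\C)[CH:6]=[C:1]=O` remains. The drawings settle the bookkeeping of what stays behind: N7-C4 rises to a double bond, C1-C6 rises to a double bond, and C6-C4 drops to a single bond. C8-O5, drawn double in the ring, is drawn triple in the departing molecule.

A drawing carries no energy, so what does any height for this step rest on? The saddle point and the minima on both sides were optimised at B3LYP-D3(BJ)/def2-SVP, and every other level here is a single point on those geometries. That leaves three things to ask. How high does the saddle point lie above the reactant? What does each single point give for that height? And what do the levels give for the two sides of the reaction?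

To be clear about the counting, barriers are counted from the reactant at its lowest located minimum; unless something else is named they are given in electronic energy, in the gas phase, at B3LYP-D3(BJ)/def2-SVP. The optimisation level itself comes to a barrier of 45.6 kcal/mol in electronic energy above the reactant at its lowest located minimum at B3LYP-D3(BJ)/def2-SVP in the gas phase. Can one figure of that kind be taken alone? One single point gives a barrier of 43.5 kcal/mol in electronic energy above the reactant at its lowest located minimum at B3LYP/6-31G(d)//B3LYP-D3(BJ)/def2-SVP in the gas phase. A second single point brings a barrier of 53.6 kcal/mol in electronic energy above the reactant at its lowest located minimum at PBE0-D3(BJ)/def2-SVP//B3LYP-D3(BJ)/def2-SVP in the gas phase. A third yields a barrier of 43.9 kcal/mol in electronic energy above the reactant at its lowest located minimum at M06-2X/def2-TZVP//B3LYP-D3(BJ)/def2-SVP in the gas phase.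

Now the far end of the step, where `C/N=C(\C)C=C=O` and `[C-]#[O+]` stand apart. The optimisation level assigns the step a 42.8 kcal/mol reaction energy in electronic energy between the separate, relaxed molecules of the two sides at B3LYP-D3(BJ)/def2-SVP in the gas phase. The calculation continues with a 37.0 kcal/mol reaction energy in electronic energy between the separate, relaxed molecules of the two sides at B3LYP/6-31G(d)//B3LYP-D3(BJ)/def2-SVP in the gas phase. Next in the same order comes a 51.9 kcal/mol reaction energy in electronic energy between the separate, relaxed molecules of the two sides at PBE0-D3(BJ)/def2-SVP//B3LYP-D3(BJ)/def2-SVP in the gas phase. The remaining single point has a 32.3 kcal/mol reaction energy in electronic energy between the separate, relaxed molecules of the two sides at M06-2X/def2-TZVP//B3LYP-D3(BJ)/def2-SVP in the gas phase.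

One question remains for the barrier: how far does each single point stand from the level of the optimisation, and in which direction? Set against B3LYP-D3(BJ)/def2-SVP, B3LYP/6-31G(d)//B3LYP-D3(BJ)/def2-SVP lowers the barrier, counted from the reactant at its lowest located minimum, by 2.1 kcal/mol, both in electronic energy in the gas phase. For the second single point, set against B3LYP-D3(BJ)/def2-SVP, PBE0-D3(BJ)/def2-SVP//B3LYP-D3(BJ)/def2-SVP raises the barrier, counted from the reactant at its lowest located minimum, by 8.0 kcal/mol, both in electronic energy in the gas phase. And for the third, set against B3LYP-D3(BJ)/def2-SVP, M06-2X/def2-TZVP//B3LYP-D3(BJ)/def2-SVP lowers the barrier, counted from the reactant at its lowest located minimum, by 1.7 kcal/mol, both in electronic energy in the gas phase.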